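In the reaction `C/[CH:6]=[CH:3]/[CH2:5][B:1](Cl)Cl>>C[C@@H:6]([CH:3]=[CH2:5])[B:1](Cl)Cl`, two chlorine atoms sit on boron B1, and B1 is joined to the methylene carbon C5. Beside C5 stands the alkene carbon C3, which carries one hydrogen and is double-bonded to C6; C6 bears a methyl group and one hydrogen. The reactant is a dichloroborane with an open chain of four carbons, attached through its end carbon C5, and the carbon-carbon double bond of that chain lies between C3 and C6. A single molecule rearranges here, with boron changing its place along the chain: the B1-C6 bond forms, the B1-C5 bond breaks, C5-C3 rises to a double bond and C3-C6 drops to a single bond. The product is a dichloroborane in which C6 now bears B1 beside its methyl group and is a stereocentre as drawn, and C5 is the methylene end of a terminal double bond.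

32 reactions that we have computed ourselves make up a card (the numbers of one class's reactions, counted together) of this reaction's class: each is, as drawn, a 1,3-borotropic shift of an allylboron compound; they all start from an allyldichloroborane with an (E) group on the far end carbon of the allyl part. All energies here are electronic, at ωB97M-V/def2-TZVP//B3LYP-D3(BJ)/def2-SVP in the gas phase, and a barrier is measured from the minimum at the reactant end of the path. On the card the middle eight tenths of the barriers run from 21.0 kcal/mol to 25.6 kcal/mol, around a median of 22.5 kcal/mol. For a member left out, the estimate by the others' median lies 1.3 kcal/mol from its calculated barrier on the mean; it comes within two kcal/mol for 84% of the members. For this reaction, left out of the count, the card says 22.5 kcal/mol. This reaction's own calculation finds a barrier of 21.4 kcal/mol. Held against the range that eight in ten of the card's barriers fill, this barrier lies inside it. The estimate came out 1.1 kcal/mol too high, a miss about as large as the card's mean error of 1.3 kcal/mol. At the saddle point, B1-C6 measures 1.73 Å to 1.77 Å in eight of ten of the card's reactions, 1.76 Å by the card's estimate and 1.75 Å in the calculation; B1-C5 measures 1.85 Å to 1.92 Å in eight of ten of the card's reactions, 1.89 Å by the card's estimate and 1.86 Å in the calculation.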